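At the reactant end of the path, before any bond has started to change, one molecule stands alone, and the whole step is drawn as `C[C@:6]1(C2CC2)[CH:1]=[CH:2][CH2:4][S:8]1(=O)=O>>C/[C:6](C1CC1)=[CH:1]/[CH:2]=[CH2:4].O=[S:8]=O`. As drawn, from left to right, this step is a cheletropic loss of sulfur dioxide from a 3-sulfolene to a diene. The reactant is a five-membered ring of four carbons and one sulfur. Read around from the sulfur, the ring runs S8, C6, C1, C2, C4 and back to S8. S8 carries two oxygen atoms, each drawn with a double bond, so the ring is a cyclic sulfone. Both remaining bonds of S8 go to carbon: C6-S8 on the one side and C4-S8 on the other. C1 and C2 are the two ring carbons joined by the double bond, and each carries one hydrogen. C4 is a methylene carbon with two hydrogens, and it stands between C2 and S8. C6 stands between C1 and S8 and carries no hydrogen. Its two substituents are a methyl group and a cyclopropyl group, and the drawing gives it a defined configuration. The two carbons bonded to sulfur thus differ as drawn: one bears two hydrogens, the other two carbon groups.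

The right-hand side holds two molecules. One is the open-chain diene `[CH2:4]=[CH:2]/[CH:1]=[C:6](/C)C1CC1`, whose four-carbon chain runs C6, C1, C2, C4. The other is `O=[S:8]=O`, in which S8 keeps its two oxygen atoms and has no bond to carbon. Two bonds break in this step: C6-S8 breaks, and C4-S8 breaks. No bond forms between atoms that were unconnected in the reactant, and the carbon chain stays whole. C6-C1 rises to a double bond, C2-C4 rises to a double bond, and C1-C2 drops to a single bond. The double bond of the ring thus gives way to two double bonds at the two ends of the chain. The methyl and cyclopropyl groups stay on C6, which becomes the substituted end of the diene, and C4 becomes its methylene end. A path followed from the saddle point joins the sulfone at one end and the diene with sulfur dioxide at the other.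

Counted from the minimum at the reactant end of the path, the energies are electronic, at B3LYP-D3(BJ)/def2-SVP in the gas phase; how far a bond has come is measured by the share made of its change in Wiberg bond order from end to end of the path. 20.5 kcal/mol up to the saddle point, +1.3 kcal/mol from end to end of the path. The saddle point in numbers: C6-S8 2.38 Å (bond order 0.29) and C4-S8 2.34 Å (bond order 0.33). 59%: so far, on the mean, the two breaking bonds have come at the saddle point; over 408 steps of the class, computed alike, the median is 54%, and the middle eight tenths run from 50% to 58%: this step lies at the upper edge of that span, within a point of its end. Cut in two at their median reaction energy, +1.1 kcal/mol, these steps stand so: the half with the lower reaction energies has its saddle points at a median of 54%, the other half at 55%: within a point of each other: in this class the two halves do not part; this step is of the half with the higher reaction energies. Its class beside two others computed alike, in the order of their median reaction energies; each gives that median and the median of how far the bonds have come at the saddle points: 166 steps of the kind an intramolecular Diels-Alder reaction: -36.3 kcal/mol, 35%; 54 steps of the kind a ring closure of an alpha-diazoimine to a 1,2,3-triazole: -22.4 kcal/mol, 20%; this step's own class, 408 steps: +1.1 kcal/mol, 54%. In this step's class the bonds have come within 4 points of the class's median in eight of ten or more of the steps: so much to allow for on a next step of the class. With the geometries unchanged, a better level, ωB97M-V/def2-TZVP, gives this step a barrier of 34.1 kcal/mol and a reaction energy of +13.7 kcal/mol. At ωB97M-V/def2-TZVP the median reaction energy for this step's class would be about +14 kcal/mol in place of +1.1 kcal/mol.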